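Student: How high is the barrier when the acetyl group of `CC(=O)[C@H](N)C=C=O` shifts to the ketene carbon, and what does the saddle point look like?

Let me begin with somebody who had to answer you blind. That forecaster saw the two drawn structures, the list of bonds that change, the method and the medium. It saw no energy, no distance and no bond order from any calculation.

Here is the step with its labels: `C[C:4](=O)[C@H:2](N)[CH:3]=[C:6]=O>>C[C:4](=O)[C:6](=O)/[CH:3]=[CH:2]\N`. In the reactant the acetyl carbon C4 is bonded to C2, the carbon that also bears the amino group and a hydrogen. C2 is bonded to C3, and C3 is doubly bonded to the ketene carbon C6. In the product `C[C:4](=O)[C:6](=O)/[CH:3]=[CH:2]\N` the acetyl carbon sits on C6 instead. C4-C2 breaks. C6-C4 forms. C6-C3 drops to a single bond. C3-C2 rises to a double bond. No bond to hydrogen changes, and the four reacting carbons form a ring of four atoms at the transition state.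

Now the reasoning. The forecaster reasoned that the amino group would feed electron density toward its carbon as the acetyl group loosens. It thought that the ketene carbon would readily accept the incoming acyl carbon, and that the ketene oxygen could take up the charge that builds. The forecaster argued that this push and pull should ease the four-centred arrangement and bring the barrier down. It also thought that reshaping two carbon-carbon bonds at once would keep some cost in place. On the position, the forecaster judged that a product expected to be much more stable would pull the transition state toward the reactant side, but that the need for real bonding between the acyl carbon and the ketene carbon should hold it back. The forecaster concluded that the transition state would be central. For the lengths, the forecaster pictured the acyl carbon hovering between its two partners, and it expected the forming bond to be the longer of the two.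

Next comes the calculation, geometry before energy. The saddle point shows 2.21 Å for C4-C2 and 2.09 Å for C6-C4 at the transition state. The forecaster's guess that the forming bond would be the longer of the two does not hold. A word on terms: by bond order is meant the Wiberg bond order in the IAO basis, by charge the IAO charge, at B3LYP-D3(BJ)/def2-SVP on the data set's geometries. The two bonds to the acetyl carbon come out with a C4-C2 bond order of 0.31 at the transition state and a C6-C4 bond order of 0.34. In the three-carbon frame the calculation gives a C6-C3 bond order of 1.53 and a C3-C2 bond order of 1.11. On how far each has changed: C4-C2 has made 66% of its change in bond order, and C6-C4 has made 37% of its change in bond order. For the pair, the two forming and breaking bonds have made 52% of their change in bond order on average.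

Before the energies, the convention: barriers are counted from the reactant as the data set optimised it on its own; unless something else is named they are given in electronic energy, in the gas phase, at B3LYP-D3/TZVP. The saddle point and the energies, at B3LYP-D3/TZVP, come from the RGD1 data set, which assigned the saddle point to this reaction with a trained classifier and reports no path followed from it at a DFT level; ours, on the data set's geometries, are the bond orders and charges, at B3LYP-D3(BJ)/def2-SVP. The data set lists this step in the opposite direction: the side told here as the reactant is the one that it lists as the product, and the barrier told here is counted from the data set's own energies of the saddle point and of that side.

For the forward step the calculation gives a barrier of 47.6 kcal/mol in electronic energy at B3LYP-D3/TZVP in the gas phase (above the reactant as the data set optimised it on its own). Between the two sides it gives a reaction energy in electronic energy at B3LYP-D3/TZVP in the gas phase (between the molecules of the two sides, each as the data set optimised it on its own) that comes to -20.7 kcal/mol. For the way back it gives a 68.4 kcal/mol reverse barrier in electronic energy at B3LYP-D3/TZVP in the gas phase (above the product as the data set optimised it on its own).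

Now the verdicts, one item each. On the barrier: the blind forecast of 27.0 kcal/mol for the barrier in electronic energy at B3LYP-D3/TZVP in the gas phase (above the reactant as the data set optimised it on its own) was 20.6 kcal/mol too low. On the position of the transition state: the blind forecast that the transition state would be central holds: the transition state is central. On the breaking bond: the blind forecast of 2.05 Å for C4-C2 at the transition state was 0.16 Å too short. On the forming bond: the forecast of 2.20 Å for C6-C4 was 0.11 Å too long, which counts as a hit.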